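Let us begin at the board with the molecule as drawn: `CC(C)[C:7]1=[C:2](Cl)[CH2:6][O:8][C:5](=O)[CH2:3]1`. The ring has six atoms, five carbons and one oxygen. C7 carries an isopropyl group, C2 carries a chlorine, and a double bond joins these two atoms. C6 is a methylene between C2 and the ring oxygen O8, and C3 is a methylene between C7 and the carbonyl carbon C5.

Now we write the whole step: `CC(C)[C:7]1=[C:2](Cl)[CH2:6][O:8][C:5](=O)[CH2:3]1>>CC(C)[C:7]([C:2](Cl)=[CH2:6])=[CH2:3].O=[C:5]=[O:8]`. As drawn, from left to right, this step is a retro-hetero-Diels-Alder loss of carbon dioxide from a 3,6-dihydro-2-pyranone to a diene. We can read the bookkeeping straight off the drawing. C3-C5 breaks and C6-O8 breaks. C3-C7 rises to a double bond, C2-C6 rises to a double bond, C7-C2 drops to a single bond, and O8-C5 gains double-bond character.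

How much should all this cost? The forecaster reasoned that carbon dioxide would be a very poor partner for a diene. It reasoned that their addition would be only slightly favourable, and that the reverse direction should therefore be uphill. The forecaster thought that the chlorine and the isopropyl group would twist the diene and spoil some of its conjugation. The forecaster argued that breaking a carbon-carbon and a carbon-oxygen single bond would be costly, with little relief to pay for it. It expected carbon dioxide to be stabilised only once nearly linear and free.

We need an energy scale before we go on. Unless something else is named, an energy here is an electronic energy at ωB97M-V/def2-TZVP on geometries from B3LYP-D3(BJ)/def2-SVP in the gas phase, and a barrier is counted from the reactant at its lowest located minimum. For the climb to the saddle point, the calculation gives a barrier in electronic energy above the reactant at its lowest located minimum at ωB97M-V/def2-TZVP//B3LYP-D3(BJ)/def2-SVP in the gas phase that comes to 45.7 kcal/mol. The blind forecast of 41.0 kcal/mol for the barrier in electronic energy above the reactant at its lowest located minimum at ωB97M-V/def2-TZVP//B3LYP-D3(BJ)/def2-SVP in the gas phase lies 4.7 kcal/mol under the calculated value.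

That figure is a bare electronic energy, so let us walk along the other kinds. Zero-point energy is the vibrational energy that a molecule keeps even in its lowest vibrational state. Adding that term, we arrive at a barrier in electronic energy with zero-point energy above the reactant at its lowest located minimum at ωB97M-V/def2-TZVP//B3LYP-D3(BJ)/def2-SVP in the gas phase that comes to 43.3 kcal/mol. Enthalpy brings us to a barrier in enthalpy above the reactant at its lowest located minimum at ωB97M-V/def2-TZVP//B3LYP-D3(BJ)/def2-SVP in the gas phase that comes to 43.2 kcal/mol. With free energy we write down a barrier in free energy (harmonic, 1 atm) above the reactant at its lowest located minimum at ωB97M-V/def2-TZVP//B3LYP-D3(BJ)/def2-SVP in the gas phase that comes to 44.1 kcal/mol. Next in line is a barrier in free energy (low modes after Grimme, 1 atm) above the reactant at its lowest located minimum at ωB97M-V/def2-TZVP//B3LYP-D3(BJ)/def2-SVP in the gas phase that comes to 43.6 kcal/mol. The standard state is the final choice on this ladder, with a barrier in free energy (harmonic, 1 M) above the reactant at its lowest located minimum at ωB97M-V/def2-TZVP//B3LYP-D3(BJ)/def2-SVP in the gas phase that comes to 44.1 kcal/mol beside a barrier in free energy (low modes after Grimme, 1 M) above the reactant at its lowest located minimum at ωB97M-V/def2-TZVP//B3LYP-D3(BJ)/def2-SVP in the gas phase that comes to 43.6 kcal/mol.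

Now we keep the structures and change the method. Keeping the structures of the saddle point and of the minima on both sides as B3LYP-D3(BJ)/def2-SVP gave them, the barrier in electronic energy above the reactant at its lowest located minimum in the gas phase is 40.0 kcal/mol at B3LYP-D3(BJ)/def2-SVP, 39.3 kcal/mol at B3LYP-D3(BJ)/6-31G(d), 45.6 kcal/mol at PBE0-D3(BJ)/def2-SVP and 45.7 kcal/mol at ωB97M-V/def2-TZVP. Two of these we can set against the method that supplied the geometries. In electronic energy in the gas phase, the change from B3LYP-D3(BJ)/def2-SVP to PBE0-D3(BJ)/def2-SVP//B3LYP-D3(BJ)/def2-SVP raises the barrier, counted from the reactant at its lowest located minimum, by 5.6 kcal/mol. In electronic energy in the gas phase, the change from B3LYP-D3(BJ)/def2-SVP to B3LYP-D3(BJ)/6-31G(d)//B3LYP-D3(BJ)/def2-SVP moves the barrier, counted from the reactant at its lowest located minimum, by 0.8 kcal/mol, which counts as about the same.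

Continuum solvents come last on our board. Going from the gas phase to a conductor-like polarizable continuum model of toluene at B3LYP-D3(BJ)/def2-SVP, in electronic energy, lowers the barrier, counted from the reactant at its lowest located minimum, by 1.2 kcal/mol, and going from the gas phase to the SMD (solvation model based on density) continuum model of toluene at B3LYP-D3(BJ)/def2-SVP, in electronic energy, moves the barrier, counted from the reactant at its lowest located minimum, by 0.5 kcal/mol, which counts as about the same. In the same way, going from the gas phase to a conductor-like polarizable continuum model of acetonitrile at B3LYP-D3(BJ)/def2-SVP, in electronic energy, lowers the barrier, counted from the reactant at its lowest located minimum, by 2.4 kcal/mol, and going from the gas phase to the SMD (solvation model based on density) continuum model of acetonitrile at B3LYP-D3(BJ)/def2-SVP, in electronic energy, lowers the barrier, counted from the reactant at its lowest located minimum, by 1.8 kcal/mol.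

Where does the step lead? The path closes with a reaction energy of 0.3 kcal/mol in electronic energy between the minima at the two ends of the path at ωB97M-V/def2-TZVP//B3LYP-D3(BJ)/def2-SVP in the gas phase. The same path also carries a reaction energy of -0.1 kcal/mol in electronic energy between the minima at the two ends of the path at B3LYP-D3(BJ)/def2-SVP in the gas phase. We also note a reaction energy of 3.4 kcal/mol in electronic energy between the separate, relaxed molecules of the two sides at ωB97M-V/def2-TZVP//B3LYP-D3(BJ)/def2-SVP in the gas phase. The blind forecast of 7.0 kcal/mol for the reaction energy in electronic energy between the separate, relaxed molecules of the two sides at ωB97M-V/def2-TZVP//B3LYP-D3(BJ)/def2-SVP in the gas phase lies 3.6 kcal/mol over the calculated value.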